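`O=c1o[cH:9][cH:5][cH:7][c:3]1C(F)(F)F.c1ccc([C:1]#[CH:2])nc1>>O=C1O[C@@H:9]2[CH:5]=[CH:7][C@@:3]1(C(F)(F)F)[C:1](c1ccccn1)=[CH:2]2`

`O=c1o[cH:9][cH:5][cH:7][c:3]1Cl.c1ccc([C:1]#[CH:2])nc1>>O=C1O[C@H:9]2[CH:5]=[CH:7][C@:3]1(Cl)[C:1](c1ccccn1)=[CH:2]2`

Taken from left to right as drawn, the one reaction is a Diels-Alder reaction of a 2-pyrone with an alkyne and so is the other.

Same alkyne on the left in both, `[CH:2]#[C:1]c1ccccn1`: C1 carries the pyridine ring, C2 carries a hydrogen. Its partner in the trifluoromethyl member is `O=c1o[cH:9][cH:5][cH:7][c:3]1C(F)(F)F`, and in the chloro member `O=c1o[cH:9][cH:5][cH:7][c:3]1Cl`. Each partner is a six-membered ring of five carbons and one oxygen. Going round from the carbonyl carbon to the ring oxygen, the labelled carbons run C3, C7, C5, C9. On the right there is one molecule per member: `O=C1O[C@@H:9]2[CH:5]=[CH:7][C@@:3]1(C(F)(F)F)[C:1](c1ccccn1)=[CH:2]2` for the trifluoromethyl member, `O=C1O[C@H:9]2[CH:5]=[CH:7][C@:3]1(Cl)[C:1](c1ccccn1)=[CH:2]2` for the chloro member, each bicyclic. New on the right, and the same for both members: C3-C1 and C9-C2, each joining a carbon of the pyrone ring to a carbon of the alkyne. Nothing is gone outright: no two atoms bonded on the left stand unbonded on the right. Note the drawn multiple bonds, though. C3-C7 drops to a single bond, C5-C9 drops to a single bond, and C7-C5 rises to a double bond. C1-C2 is a triple bond on the left and a double bond on the right. The one changed group: trifluoromethyl in one member, chlorine in the other. It sits on C3 on both sides, so directly on an atom whose bonds change, at one end of the new C3-C1 bond. On the left, C3 has the group, C7 and the carbonyl carbon as neighbours; on the right, C1 is its fourth neighbour.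

For both members the reaction energy is taken between the separate, relaxed molecules of the two sides, right-hand side less left-hand side; neither the level nor the medium changes: each number is a reaction energy at B3LYP-D3(BJ)/def2-SVP in the gas phase; lower means more negative or less positive, and a lower member is named only where the two differ by more than 1.0 kcal/mol; the four numbers rest on the structures optimised at B3LYP-D3(BJ)/def2-SVP, on which the harmonic frequencies are computed at the same level; free energy is meant at 298.15 K, with each molecule as an ideal gas at 1 atm; where two molecules become one, the free motion of two is traded for vibration in one, and the entropy so lost puts the reaction energy in free energy above the electronic one.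

For the reaction energy in electronic energy the calculation returns -35.5 kcal/mol for the trifluoromethyl member and -36.2 kcal/mol for the chloro member: too close to call, the difference being 0.7 kcal/mol.

In free energy the reaction energy of the trifluoromethyl member is -17.2 kcal/mol and that of the chloro member -18.3 kcal/mol: the chloro member is lower in reaction energy by 1.1 kcal/mol.

Subtracting the trifluoromethyl member's reaction energy from the chloro member's gives the energy of a formal exchange: the chloro member's reaction forwards, the trifluoromethyl member's backwards.

The shifts from electronic energy to free energy are +18.3 kcal/mol (the trifluoromethyl member) and +17.9 kcal/mol (the chloro member); the difference was -0.7 kcal/mol and becomes -1.1 kcal/mol: a change of 0.4 kcal/mol.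

For this class the count runs over 533 pairs, which draw on 315 reactions: this change of the kind of energy shifts a reaction energy by 17.9 kcal/mol and the difference within a pair by 0.6 kcal/mol, median sizes; in eight pairs out of ten the difference changes by at most 1.9 kcal/mol; of 414 pairs with a lower member in electronic energy, that member is still the lower in free energy in 359, the other one in 2, and the call is too close in 53; this pair was itself counted.

For one more pair from the class, take the difference as it stands in electronic energy and use that value in free energy: eight pairs out of ten stay within 1.9 kcal/mol; in 359 of the 414 ranked pairs the lower member stays the same; single reaction energies are shifted at least twice as much, 17.9 kcal/mol against 0.6 kcal/mol in the median; the counts compare one setting with the other and give no verdict on the harmonic treatment.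

This pair's own difference changes by 0.4 kcal/mol between the two settings, within the rule's 1.9 kcal/mol; no ranking can be given in electronic energy; in free energy the chloro member is the lower.

How often such an estimate holds was counted on some computed cases of the class; for further cases it may hold less often.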